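The ring in which the bonds change holds five reacting atoms at the saddle point, in the reaction `CC(=O)[C:1]#[N+:2][O-:6].CC(C)(C)[C:5]#[CH:9]>>CC(=O)[c:1]1[n:2][o:6][c:5](C(C)(C)C)[cH:9]1`. The step drawn here, read from left to right, is a 1,3-dipolar cycloaddition of a nitrile oxide to an alkyne.

The nitrile oxide `CC(=O)[C:1]#[N+:2][O-:6]` supplies three of these atoms, C1, N2 and O6. C1 is joined to N2 by a triple bond, N2 bears a formal positive charge, and O6, joined to N2 by a single bond, bears a formal negative charge. C1 carries an acetyl group, attached through its carbonyl carbon, and that group is the one substituent of the nitrile oxide. The alkyne `[CH:9]#[C:5]C(C)(C)C` supplies the other two atoms, C5 and C9, which share a triple bond. C5 carries a tert-butyl group, attached through its quaternary carbon, and C9 carries the terminal hydrogen. The acetyl and tert-butyl groups stand outside the ring of reacting atoms at the saddle point, and none of their own bonds is among the bonds that change.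

Each end of the nitrile oxide unit meets one alkyne carbon, and two bonds form between the molecules. C1-C9 is a new bond, joining the acetyl-bearing carbon to the hydrogen-bearing alkyne carbon. O6-C5 is a new bond, joining the oxygen to the alkyne carbon that carries the tert-butyl group. As drawn, C1-N2 drops to a double bond, and C9-C5 drops to a double bond. N2-O6 is drawn as a single bond on both sides of the reaction.

The product `CC(=O)[c:1]1[cH:9][c:5](C(C)(C)C)[o:6][n:2]1` is an isoxazole, with a new five-membered ring closed by C1-C9 and O6-C5: C1 now bears the acetyl group, C5 the tert-butyl group and ring oxygen, and C9 its hydrogen.

B3LYP-D3(BJ)/def2-SVP for energies, geometries and harmonic frequencies alike, ideal gases at 298.15 K and 1 atm each; in this class two molecules meet at the saddle point, and barriers count from the separated molecules. From electronic to Gibbs free energy a barrier adds three changes: zero-point energy, thermal enthalpy, and entropy times minus the temperature. In electronic energy 3.3 kcal/mol, in free energy 15.6 kcal/mol: this reaction's correction comes to +12.3 kcal/mol. Two molecules become one unit at the saddle point, so free motion turns into vibration: the entropy term alone comes to +12.0 kcal/mol. In the 118 reactions counted for this class the median correction is +13.4 kcal/mol, four in five from +11.8 kcal/mol to +15.2 kcal/mol; here it lies inside that range. A margin of 1.8 kcal/mol around the electronic barrier plus 13.4 kcal/mol took in at least four in five of these reactions: keep it for a further reaction. For this reaction the sum is 16.7 kcal/mol, the computed barrier 15.6 kcal/mol: a gap of 1.1 kcal/mol, inside the margin.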